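Which bonds have to be made, and which have to change, between the labelled atoms of `COC(=O)[N-:6]/[N+:7](C)=[N:8]/C.CS[C:2]#[C:3]C>>COC(=O)[N:6]1[N:7](C)[N:8](C)[C:2](SC)=[C:3]1C`?

As drawn, from left to right, this step is a 1,3-dipolar cycloaddition of an azimine to an alkyne.

Two bonds have to be made: N8-C2 and N6-C3. N8-N7, a double bond as drawn, drops to a single bond. C2-C3, a triple bond as drawn, stands as a double bond in the product. N7-N6 is drawn as a single bond on both sides. Of the bonds drawn in the reactants, none is lost.

The azimine `C/[N:8]=[N+:7](\C)[N-:6]C(=O)OC` is an open chain of three nitrogen atoms, N6, N7 and N8. N6, at one end of the chain, carries a formal negative charge and a methoxycarbonyl group. N7, in the middle, carries a formal positive charge and a methyl group. N8, at the other end, carries a methyl group. The two formal charges stand on neighbouring atoms, and the molecule is neutral overall.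

The alkyne `C[C:3]#[C:2]SC` has two substituted carbon atoms, C2 and C3. C2 bears a methylthio group, attached through its sulfur atom, and C3 bears a methyl group. As drawn, N8 pairs with the sulfur-bearing C2, and N6 pairs with the methyl-bearing C3. At the saddle point, the reacting atoms form a ring of five atoms.

The product `COC(=O)[N:6]1[C:3](C)=[C:2](SC)[N:8](C)[N:7]1C` carries no formal charges. It is a five-membered ring of three nitrogen atoms in a row and two carbon atoms, in which N6 bears the methoxycarbonyl group, N7 and N8 each bear a methyl group, C2 bears the methylthio group and C3 bears a methyl group.

B3LYP-D3(BJ)/def2-SVP, gas phase, for energies, geometries and harmonic frequencies alike; in this class two molecules meet at the saddle point, and both barriers count from the separated molecules.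

Vibrations keep half a quantum each even at absolute zero: the zero-point energy; its change on the way to the saddle point goes into the barrier.

In electronic energy 7.5 kcal/mol, with zero-point energy 8.8 kcal/mol: this reaction's correction comes to +1.3 kcal/mol.

In the 338 reactions counted for this class the median correction is +1.0 kcal/mol, four in five from +0.7 kcal/mol to +1.3 kcal/mol.

A margin of 0.3 kcal/mol around the electronic barrier plus 1.0 kcal/mol took in at least four in five of these reactions: keep it for a further reaction.

This reaction's own sum, 8.5 kcal/mol, misses the computed 8.8 kcal/mol by 0.3 kcal/mol: inside the margin. On the same geometries the more reliable ωB97M-V/def2-TZVP gives this step an electronic barrier of 15.0 kcal/mol.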